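Question: for the cycloaddition `Br[C:8]([CH:4]=[CH2:9])=[CH2:3].O=C1NC(=O)[CH:7]=[CH:2]1>>O=C1NC(=O)[C@H:7]2[CH2:3][C:8](Br)=[CH:4][CH2:9][C@@H:2]12`, how high is the barrier at each of three levels of theory when all of them use one set of optimised structures?

Answer. Start from the structures as drawn. The diene `[CH2:9]=[CH:4][C:8](=[CH2:3])Br` carries a bromine on C8, an inner carbon of the four-carbon chain C9, C4, C8, C3. Its two ends, C9 and C3, are methylene groups, and C4 bears a hydrogen. The partner `O=C1[CH:2]=[CH:7]C(=O)N1` is a five-membered ring. Its double bond C2-C7 lies between two carbonyl groups, and these are joined through a nitrogen that bears a hydrogen.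

In the product `O=C1NC(=O)[C@@H:2]2[CH2:9][CH:4]=[C:8](Br)[CH2:3][C@H:7]12` two new bonds stand. C9-C2 forms and C3-C7 forms. C9-C4 drops to a single bond, C8-C3 drops to a single bond, and C2-C7 drops to a single bond. C4-C8 rises to a double bond, so the bromine ends up on a carbon of the new double bond. At the saddle point the reacting atoms form a ring of six atoms, and its shape is endo.

The saddle point and the minima on both sides were optimised at B3LYP-D3(BJ)/def2-SVP in the gas phase. Every other level enters as a single point on those structures. What does each level give for the barrier, and what for the reaction energy? How much does each of the other two levels differ from the level of the geometries?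

A convention comes before the energies: what follows is electronic energy at B3LYP-D3(BJ)/def2-SVP in the gas phase wherever nothing else is named, with each barrier counted from the separated molecules.

Now the barriers. On the geometries optimised at B3LYP-D3(BJ)/def2-SVP, the saddle point's and those of the minima on both sides, the barrier in electronic energy above the separated molecules in the gas phase comes to 6.0 kcal/mol at B3LYP-D3(BJ)/def2-SVP, 17.4 kcal/mol at B3LYP/6-31G(d) and 12.2 kcal/mol at M06-2X/def2-TZVP.

The reaction energies have a paragraph of their own. At the geometries' own level the calculation finds a -50.7 kcal/mol reaction energy in electronic energy between the separate, relaxed molecules of the two sides at B3LYP-D3(BJ)/def2-SVP in the gas phase. The same functional name with the other basis set yields a -41.4 kcal/mol reaction energy in electronic energy between the separate, relaxed molecules of the two sides at B3LYP/6-31G(d)//B3LYP-D3(BJ)/def2-SVP in the gas phase. The third level has a -48.2 kcal/mol reaction energy in electronic energy between the separate, relaxed molecules of the two sides at M06-2X/def2-TZVP//B3LYP-D3(BJ)/def2-SVP in the gas phase.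

The shifts of the barrier remain, in the same order of levels. Set against B3LYP-D3(BJ)/def2-SVP, B3LYP/6-31G(d)//B3LYP-D3(BJ)/def2-SVP raises the barrier, counted from the separated molecules, by 11.5 kcal/mol, both in electronic energy in the gas phase. Set against B3LYP-D3(BJ)/def2-SVP, M06-2X/def2-TZVP//B3LYP-D3(BJ)/def2-SVP raises the barrier, counted from the separated molecules, by 6.2 kcal/mol, both in electronic energy in the gas phase.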